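Look first at what sits on the reacting atoms. The first molecule, `c1ccc([C:8]#[N+:6][S-:7])cc1`, is a three-atom unit: S7 at one end with a negative charge, N6 in the middle with a positive charge, and C8 at the other end, triple-bonded to N6 and carrying a phenyl ring. The second molecule, `CC(=O)OCC[C:9]#[CH:2]`, is a terminal alkyne. C2 carries only a hydrogen, while C9 carries a two-carbon chain with the ester group at its far end. Each end of the three-atom unit can meet either alkyne carbon, so two products can be drawn. In the first, `c1ccc([C:8]#[N+:6][S-:7])cc1.CC(=O)OCC[C:9]#[CH:2]>>CC(=O)OCC[c:9]1[s:7][n:6][c:8](-c2ccccc2)[cH:2]1`, C8-C2 forms and S7-C9 forms, and the chain ends up on the ring carbon bonded to sulfur. In the second, `c1ccc([C:8]#[N+:6][S-:7])cc1.CC(=O)OCC[C:9]#[CH:2]>>CC(=O)OCC[c:9]1[c:8](-c2ccccc2)[n:6][s:7][cH:2]1`, C8-C9 forms and S7-C2 forms, and the chain ends up on the ring carbon next to the one bearing the phenyl ring. Both products are five-membered rings holding one sulfur, one nitrogen and three carbons. The drawn triple bonds C8-N6 and C2-C9 both end up inside that ring. The two routes go by the names substituted carbon at sulfur path and substituted carbon at carbon path, after the neighbour that C9 gets.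

The forecaster reasoned that the ester chain on C9 would press against the phenyl ring if C9 sat next to C8. It reasoned that the chain would stay in open space next to the sulfur end, and that the small C2 should approach the phenyl-bearing C8 instead. The forecaster thought that the orbitals would point the same way, with the larger lobes on C2 and C8 pairing those two carbons. The forecaster expected that the substituted carbon at sulfur path would have the lower barrier.

The setting, unless another is named: electronic energy, ωB97M-V/def2-TZVP//B3LYP-D3(BJ)/def2-SVP, the gas phase, with a barrier measured from the separated molecules. On the two barriers, the blind forecast that the substituted carbon at sulfur path would have the lower barrier does not hold: the barrier in electronic energy above the separated molecules at ωB97M-V/def2-TZVP//B3LYP-D3(BJ)/def2-SVP in the gas phase on the substituted carbon at sulfur path, 11.2 kcal/mol, and that on the substituted carbon at carbon path, 11.8 kcal/mol, are about the same.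

Next comes the geometry. How close have the two molecules come at the saddle point of each path? Take the fork that joins C8 to C2 and S7 to C9. The optimised structure there has C8-C2 at 2.18 Å and S7-C9 at 2.82 Å at the transition state of the substituted carbon at sulfur path. For the bonds themselves, the bond orders are of Wiberg's kind, in the IAO basis, at B3LYP-D3(BJ)/def2-SVP. Read that way, C8-C2 stands at 23% of its change in bond order at the transition state of the substituted carbon at sulfur path, and S7-C9 stands at 18% of its change in bond order.

Now the other fork, which joins C8 to C9 and S7 to C2. Here the optimised structure has C8-C9 at 2.35 Å and S7-C2 at 2.63 Å at the transition state of the substituted carbon at carbon path. In the same terms, C8-C9 stands at 19% of its change in bond order, and S7-C2 stands at 22% of its change in bond order. Within this fork, S7-C2 and C8-C9 are about equally far along at the transition state of the substituted carbon at carbon path. Looking at both forks, the transition state is early in both paths.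

With the geometry in hand, back to the two barriers. The barrier in electronic energy above the separated molecules at ωB97M-V/def2-TZVP//B3LYP-D3(BJ)/def2-SVP in the gas phase of the substituted carbon at carbon path and that of the substituted carbon at sulfur path lie 0.6 kcal/mol apart, which counts as about the same. The substituted carbon at sulfur path and the substituted carbon at carbon path lie too close to name a winner.

Now the products of the two forks, the two five-membered rings drawn at the start. The reaction energy in electronic energy between the separate, relaxed molecules of the two sides at ωB97M-V/def2-TZVP//B3LYP-D3(BJ)/def2-SVP in the gas phase on the substituted carbon at sulfur path, -86.5 kcal/mol, and that on the substituted carbon at carbon path, -85.6 kcal/mol, are about the same.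

The same two saddle points also have a second pair of barriers. The barrier in electronic energy above the separated molecules at B3LYP-D3(BJ)/def2-SVP in the gas phase on the substituted carbon at sulfur path, 5.4 kcal/mol, is lower than that on the substituted carbon at carbon path, 7.8 kcal/mol.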